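`CC(C)/[CH:7]=[S+:1]/[O-:8].FC(F)(F)[C:2]#[CH:9]>>CC(C)[C@H:7]1[S:1][O:8][C:2](C(F)(F)F)=[CH:9]1`

`FC(F)(F)c1ccc(/[CH:7]=[S+:1]/[O-:8])cc1.FC(F)(F)[C:2]#[CH:9]>>FC(F)(F)c1ccc([C@@H:7]2[S:1][O:8][C:2](C(F)(F)F)=[CH:9]2)cc1`

As drawn, from left to right, either reaction is a 1,3-dipolar cycloaddition of a sulfine (a thiocarbonyl oxide) to an alkyne.

The single change between the two structures is the group on C7: the isopropyl member carries an isopropyl group there, and the 4-(trifluoromethyl)phenyl member carries a benzene ring bonded to C7, with a trifluoromethyl group para to that point of attachment. C7 is itself a reacting atom, and the changed group sits directly on it. Apart from that group, the sulfine is the same in both members: a chain of C7, S1 and O8, with a carbon-sulfur double bond between C7 and S1, a formal positive charge on S1, a formal negative charge on O8 and one hydrogen on C7. The partner is also the same, a terminal alkyne with a triple bond between C2 and C9, one hydrogen on C9 and a trifluoromethyl group on C2. Two bonds form in each reaction: C7-C9 and O8-C2. C7-S1 drops to a single bond, and C9-C2 drops to a double bond. Each product contains a five-membered ring of C7, S1, O8, C2 and C9, in which S1 and O8 carry no formal charge. In that ring, C7 is bonded to S1, C9, one hydrogen and the changed group, and C2 keeps its trifluoromethyl group.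

For either member a barrier is the height above the separated molecules; no lower barrier is named where the two lie within 1.0 kcal/mol; electronic energy and the gas phase hold for every barrier here; one set of geometries, from B3LYP-D3(BJ)/def2-SVP, serves both levels.

At B3LYP-D3(BJ)/def2-SVP the calculation gives 9.2 kcal/mol for the isopropyl member and 8.6 kcal/mol for the 4-(trifluoromethyl)phenyl member: 0.6 kcal/mol apart, and so too close to call.

At ωB97M-V/def2-TZVP the barrier is 19.2 kcal/mol for the isopropyl member and 17.4 kcal/mol for the 4-(trifluoromethyl)phenyl member; the 4-(trifluoromethyl)phenyl member's is the lower by 1.8 kcal/mol.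

Set against B3LYP-D3(BJ)/def2-SVP, ωB97M-V/def2-TZVP moves the isopropyl member's barrier by +10.0 kcal/mol and the 4-(trifluoromethyl)phenyl member's by +8.8 kcal/mol; the gap between the two, counted as the 4-(trifluoromethyl)phenyl member's barrier less the isopropyl member's, changes from -0.6 kcal/mol to -1.8 kcal/mol, by 1.2 kcal/mol.

With 562 pairs of 457 reactions of this class counted, a gap moves by 0.5 kcal/mol in the median where a barrier moves by 10.3 kcal/mol (sizes alone), and by 1.1 kcal/mol or less in eight pairs of ten; among the 276 pairs with a called gap at B3LYP-D3(BJ)/def2-SVP the order is the same at ωB97M-V/def2-TZVP for 214, the other way round for none and too close to call for 62; this pair is one of those counted.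

As for a further pair of this class, carry the gap over from B3LYP-D3(BJ)/def2-SVP to ωB97M-V/def2-TZVP unchanged and allow 1.1 kcal/mol, which covers eight cases of ten; the barriers themselves move at least twice as far: 10.3 kcal/mol in the median against 0.5 kcal/mol; the 1.1 kcal/mol comes from the spread of the gaps' moves and holds nothing of the error of either level.

This pair's own move of the gap, 1.2 kcal/mol, lies beyond the 1.1 kcal/mol of eight in ten; the order of the two is too close to call at B3LYP-D3(BJ)/def2-SVP and called at ωB97M-V/def2-TZVP, with the 4-(trifluoromethyl)phenyl member the lower.

How often such an estimate holds was counted on some computed cases of the class; for further cases it may hold less often.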